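How far along its path does the saddle point of this step lie, `C/[CH:3]=[CH:1]/CCC/[CH:7]=[CH:4]/[C:9](C(F)(F)F)=[CH2:8]>>C[C@@H:3]1[CH2:8][C:9](C(F)(F)F)=[CH:4][C@@H:7]2CCC[C@H:1]21`, and does that go with the rest of its class?

Begin with the bonds. Two new bonds have to be made, C8-C3 and C7-C1. Three double bonds have to give way: C8-C9, C4-C7 and C3-C1, and each drops to a single bond. One single bond, C9-C4, rises to a double bond. As drawn, from left to right, this step is an intramolecular Diels-Alder reaction.

Now take the reactant slowly, atom by atom. It is one open chain, `[CH2:8]=[C:9](/[CH:4]=[CH:7]/CCC/[CH:1]=[CH:3]/C)C(F)(F)F`, with no ring anywhere. At one end a methyl group stands on C3, and C3 is double-bonded to C1. That pair of carbons is the alkene of the step. From C1 a tether of three methylene groups runs to C7. C7 is double-bonded to C4, C4 is singly bonded to C9, and C9 is double-bonded to C8, the methylene end of the chain. Those four carbons, C7, C4, C9 and C8, are the diene.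

Next, look at what each reacting atom bears. C9 carries the trifluoromethyl group, and it stands inside the diene, with C4 and C8 as its neighbours. C8 carries two hydrogens. C4 carries one hydrogen. C7 carries one hydrogen and the tether. On the alkene, C1 carries one hydrogen and the tether, and C3 carries one hydrogen and the methyl group. The tether therefore links the very two atoms that C7-C1 joins, while C8-C3 joins the methylene end to the carbon with the methyl group.

The product is `C[C@@H:3]1[CH2:8][C:9](C(F)(F)F)=[CH:4][C@@H:7]2CCC[C@@H:1]12`. It is a bicycle, a six-membered ring fused to a five-membered ring. One ring runs through C3, C8, C9, C4, C7 and C1 in that order. The other holds C7, C1 and the three methylene groups of the tether. C7-C1 is the bond that the two rings share. The trifluoromethyl group now stands at C9, on the one double bond of the product, and the methyl group stands on C3, next to the ring methylene C8.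

Energies are electronic, at B3LYP-D3(BJ)/def2-SVP in the gas phase, counted from the minimum at the reactant end of the path; how far a bond has come means the share made of its change in Wiberg bond order between the path's two ends. The step has a barrier of 20.7 kcal/mol and a reaction energy of -32.0 kcal/mol. The saddle point has C8-C3 at 2.26 Å (bond order 0.36) and C7-C1 at 2.24 Å (bond order 0.33). The 166 steps of its class, computed alike, have a median of 35% for how far the two forming bonds have come at the saddle point, and eight of ten lie between 33% and 38%; here it is 35% on the mean: this step lies inside that span. Cut in two at their median reaction energy, -36.3 kcal/mol, these steps part so: the more downhill half has its saddle points at a median of 34%, the other half at 37%: in this class the bonds have come less far at the saddle points of the more downhill steps; this step is of the less downhill half. Three classes, computed alike and ordered by their median reaction energies, each with that median and, behind it, the median of how far the bonds have come at its saddle points: this step's class, 166 steps: -36.3 kcal/mol, 35%; a transfer of two hydrogens from an amine borane to a carbonyl group, 97 steps: -15.3 kcal/mol, 38%; a loss of carbon monoxide from a furan-2,3-dione to an alpha-oxoketene, 158 steps: +18.8 kcal/mol, 69%. Eight of ten or more of the steps of this step's class keep within 3 points of its median; allow for as much on a next step of the class; less far the more downhill that next step is.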